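Two bonds to hydrogen have to be made and two broken in the reaction `[BH3-:6][NH3+:5].C[C:1](C)=[N:7]c1ccncc1>>[BH2:6][NH2:5].C[CH:1](C)[NH:7]c1ccncc1`: H5-N7 and H6-C1 form, and H5-N5 and B6-H6 break. The step drawn here, read from left to right, is a transfer of two hydrogens from an amine borane to an imine. The amine borane `[BH3-:6][NH3+:5]` joins boron B6 to nitrogen N5 by a single bond; B6 bears three hydrogens, H6 among them, and a formal negative charge, and N5 bears three hydrogens, H5 among them, and a formal positive charge. The imine `C[C:1](C)=[N:7]c1ccncc1` has a double bond between carbon C1 and nitrogen N7. C1 bears two methyl groups and no hydrogen. N7 bears no hydrogen either; its one substituent is a pyridine ring, a six-membered ring with a single ring nitrogen, attached through the ring carbon opposite that nitrogen. C1-N7 drops to a single bond. In the amine `C[CH:1](C)[NH:7]c1ccncc1`, C1 now bears the former H6 beside its two methyl groups, and N7 bears the former H5 beside the pyridine ring; `[BH2:6][NH2:5]` has two hydrogens on B6, two on N5 and no formal charges. Counted from the separated molecules: electronic energies, gas phase, geometries from B3LYP-D3(BJ)/def2-SVP throughout. This step's barrier reads 12.5 kcal/mol at M06-2X/def2-TZVP and 14.5 kcal/mol at ωB97M-V/def2-TZVP, a move by +2.0 kcal/mol. The 73 steps of its class computed alike show +1.6 kcal/mol in the median for that change, eight of ten between +1.0 kcal/mol and +2.2 kcal/mol: this step lies inside that span. What carries over to a next step computed alike is the barrier at M06-2X/def2-TZVP plus the class's median, with an allowance of 0.6 kcal/mol, as an estimate of the barrier at ωB97M-V/def2-TZVP: eight of ten or more of the counted steps lay inside. 2.0 kcal/mol is this step's miss with nothing added, 0.4 kcal/mol its miss with the median added (12.5 kcal/mol gives 14.1 kcal/mol, against 14.5 kcal/mol at ωB97M-V/def2-TZVP); the second is within the allowance. This step belongs to the 73 steps counted.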